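In the step `C(c1cccc(c1C)F)(=O)N(c1nccc([c:5]1)Cl)C[CH:8]=[CH2:3]>>Cc1c(C(N2C[CH:8][CH2:3][c:5]3c2nccc3Cl)=O)cccc1F`, C5 is the radical carbon of a pyridine ring, and it stands between the ring carbon that bears chlorine and the ring carbon that bears the amide nitrogen. That nitrogen carries two further groups: a benzoyl group with methyl and fluorine on its ring, and the allyl group. In the allyl group a methylene carbon links the nitrogen to C8, and C8 is double-bonded to the terminal carbon C3. In the reactant, C3 and C5 are joined through a chain of four atoms: C8, the methylene carbon, the nitrogen and the ring carbon. The step is a closure of a six-membered ring by an aryl radical at an allyl group. C3-C5 forms, and C3-C8 becomes single. The product holds a new six-membered ring fused to the pyridine ring. In the product the radical centre is C8, which carries one hydrogen.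

How close are C3 and C5 at the saddle point, and what length does C3-C8 have there? The reactant has C3-C8 measuring 1.32 Å at the reactant end. The optimised transition state has C3-C5 measuring 2.37 Å in the transition state, with C3-C8 of length 1.34 Å in the transition state. For comparison, the product geometry has a C3-C5 separation of 1.50 Å at the path's end and C3-C8 measuring 1.49 Å at the path's end.

How high is the barrier to this closure, and where does the energy of the product lie? Energies and coordinates are those of a neural network potential named OrbMol v2. For the energies here, gas-phase electronic energy is meant, counted from the path's first minimum. The computation gives a barrier of 2.6 kcal/mol. Computed for the whole step is a reaction energy of -42.9 kcal/mol between the two end minima. The path started from one initial conformer. The potential approximates ωB97M-V/def2-TZVPD.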